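I start with the bonds in `CCC[C:2]#[N+:7][C-:9](C)[CH:5]=[CH2:8]>>CCC[C:2]1=[N:7][C:9](C)=[CH:5][CH2:8]1`. C2-C8 has to form, and no bond has to break outright. C2 carries the propyl chain and stands at one end of a triple bond to N7. N7 bears the positive charge and C9 the negative one. C9 also carries a methyl group and C5, and C5 is double-bonded to the methylene end, C8. I count the chain C2, N7, C9, C5, C8: five atoms. C2-C8 joins its two ends, so the product has a five-membered ring. C9-C5 rises to a double bond. C5-C8 drops to a single bond. The triple bond of the reactant is a double bond in the product, and both formal charges are gone. No hydrogen moves: C5 keeps one and C8 keeps two.

The step drawn here, read from left to right, is a 1,5-electrocyclisation of a C-vinyl nitrile ylide.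

That settles the drawing. Now for the energies. I take the saddle point and the minima on both sides as optimised at B3LYP-D3(BJ)/def2-SVP. Every other level I use is a single point on those structures.

The setting, unless another is named: electronic energy, B3LYP-D3(BJ)/def2-SVP, the gas phase, with a barrier measured from the reactant at its lowest located minimum.

I have two questions for each level. How high is the barrier to closing the ring? What does the reaction energy come to?

I begin with the level that found the structures. The calculation gives a 12.8 kcal/mol barrier in electronic energy above the reactant at its lowest located minimum at B3LYP-D3(BJ)/def2-SVP in the gas phase. Ring closure comes with a -42.2 kcal/mol reaction energy in electronic energy between the reactant and the product, each at its lowest located minimum at B3LYP-D3(BJ)/def2-SVP in the gas phase.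

Now I change the basis set and leave the functional alone. The saddle point now stands at a 12.6 kcal/mol barrier in electronic energy above the reactant at its lowest located minimum at B3LYP-D3(BJ)/def2-TZVP//B3LYP-D3(BJ)/def2-SVP in the gas phase. For the ring product I write down a -41.0 kcal/mol reaction energy in electronic energy between the reactant and the product, each at its lowest located minimum at B3LYP-D3(BJ)/def2-TZVP//B3LYP-D3(BJ)/def2-SVP in the gas phase. I set that barrier beside my starting one. With B3LYP-D3(BJ)/def2-SVP as the reference, B3LYP-D3(BJ)/def2-TZVP//B3LYP-D3(BJ)/def2-SVP moves the barrier, counted from the reactant at its lowest located minimum, by no more than 0.2 kcal/mol, in electronic energy in the gas phase: the two values count as about the same.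

Next I change the functional and return to the starting basis set. Here I get a 12.1 kcal/mol barrier in electronic energy above the reactant at its lowest located minimum at ωB97X-D/def2-SVP//B3LYP-D3(BJ)/def2-SVP in the gas phase. The same closure of the ring now carries a -50.6 kcal/mol reaction energy in electronic energy between the reactant and the product, each at its lowest located minimum at ωB97X-D/def2-SVP//B3LYP-D3(BJ)/def2-SVP in the gas phase. Again I hold the barrier against my reference. With B3LYP-D3(BJ)/def2-SVP as the reference, ωB97X-D/def2-SVP//B3LYP-D3(BJ)/def2-SVP moves the barrier, counted from the reactant at its lowest located minimum, by no more than 0.7 kcal/mol, in electronic energy in the gas phase: the two values count as about the same.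

One level remains. I keep this second functional and change the basis set once more. What are the two numbers now? On the same geometries I find an 11.5 kcal/mol barrier in electronic energy above the reactant at its lowest located minimum at ωB97X-D/6-311+G(d,p)//B3LYP-D3(BJ)/def2-SVP in the gas phase. On the product side I note a -50.2 kcal/mol reaction energy in electronic energy between the reactant and the product, each at its lowest located minimum at ωB97X-D/6-311+G(d,p)//B3LYP-D3(BJ)/def2-SVP in the gas phase. I make the last check of the barrier against my reference. With B3LYP-D3(BJ)/def2-SVP as the reference, ωB97X-D/6-311+G(d,p)//B3LYP-D3(BJ)/def2-SVP gives a barrier, counted from the reactant at its lowest located minimum, that is 1.3 kcal/mol lower, in electronic energy in the gas phase.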